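What happens in this step, and how high is its barrier?

Let us read the groups on and next to the reacting atoms straight off the reaction as drawn: `COC[C:3](=[O:5])/[CH:1]=[C:4](/C)[O:2][SiH:8](C)C>>COC/[C:3]([O:5][SiH:8](C)C)=[CH:1]/[C:4](C)=[O:2]`. The step drawn here, read from left to right, is a 1,5-shift of a silyl group between the two oxygens of a silyl enol ether of a 1,3-dicarbonyl compound. Take the left-hand structure atom by atom. Si8 bears one hydrogen and two methyl groups, and its one bond to oxygen runs to O2. O2 sits on C4, which also carries a methyl group and is double-bonded to C1. C1 bears one hydrogen and links C4 to C3. C3 is a carbonyl carbon: it is double-bonded to O5 and carries a methoxymethyl group, attached through that group's methylene carbon. The chain C3, C1, C4 thus joins the two oxygens, O5 at one end and O2 at the other. The two ends differ, with a methyl group at C4 and a methoxymethyl group at C3, so the left-hand and right-hand structures are two different molecules.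

Now the changes. One bond forms and one breaks: O5-Si8 forms, and O2-Si8 breaks. The hydrogen and the two methyl groups stay on Si8 throughout. Along the chain, C3-C1 rises to a double bond and C4-O2 rises to a double bond. O5-C3 drops to a single bond, and C1-C4 drops to a single bond. In the product, C3 bears the silylated O5 and the methoxymethyl group, and C4 is a carbonyl carbon bearing its methyl group.

Both barriers are electronic energies in the gas phase, counted from the reactant at its lowest located minimum, on geometries from B3LYP-D3(BJ)/def2-SVP. This step's barrier is 7.2 kcal/mol at B3LYP-D3(BJ)/def2-SVP and 6.7 kcal/mol at ωB97M-V/def2-TZVP: it moves by -0.5 kcal/mol. Among the 49 steps of its class computed alike the median move is +0.1 kcal/mol; between -0.5 kcal/mol and +0.5 kcal/mol lie eight of ten: this step lies at the lower edge of that span. The class's median move, +0.1 kcal/mol, is small: what counts on a next step of this class computed alike is the allowance: the barrier at B3LYP-D3(BJ)/def2-SVP with the median added came within 0.6 kcal/mol of the barrier at ωB97M-V/def2-TZVP in eight of ten or more of these steps. For this step the sum is 7.3 kcal/mol and the barrier at ωB97M-V/def2-TZVP 6.7 kcal/mol: 0.6 kcal/mol apart, within the allowance.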